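A: The forecaster saw the structures, the bonds that change, the level and the medium. No number of the calculation reached it.

B: Which structures?

A: The step as drawn is `CO[C@H:5]1[C:9](=O)[CH:6]=[C:8]1[Si](C)(C)C>>CO/[CH:5]=[C:8](/[Si](C)(C)C)[CH:6]=[C:9]=O`.

B: Read the left side for me.

A: The reactant is a four-membered ring with a carbonyl group in it. The ring links run from C5 to C9, from C9 to C6, from C6 to C8 and from C8 back to C5. C5 bears the methoxy group and one hydrogen, C9 is the carbonyl carbon, C6 bears one hydrogen, and C8 bears the trimethylsilyl group. C6-C8 is the drawn ring double bond.

B: And what changes on the way to the open chain?

A: C9-C5 breaks. C9-C6 rises to a double bond, C8-C5 rises to a double bond, and C6-C8 drops to a single bond. The product carries its ketene at C9 and its methoxy group on the alkene end at C5.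

A: As drawn, from left to right, this step is an electrocyclic ring opening of a cyclobutenone to a vinylketene.

B: What did the forecaster make of the methoxy group?

A: The forecaster reasoned that the oxygen lone pair would stabilize C5 as C9-C5 stretched. It concluded that this donor should lower the barrier beneath that of a parent cyclobutenone.

B: And the look of the transition state?

A: The forecaster judged the step clearly exothermic. It concluded that the transition state should be early. The forecaster expected C9-C5 at the transition state to be stretched past a normal single bond yet to stay well short of the separation those two atoms reach in the product.

B: Now the calculation. How high is the climb?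

A: Energies are given in free energy (harmonic, 1 atm) at ωB97M-V/def2-TZVP//B3LYP-D3(BJ)/def2-SVP in the gas phase, unless something else is named, and a barrier is counted from the minimum at the reactant end of the path. The calculation gives a 34.8 kcal/mol barrier in free energy (harmonic, 1 atm) above the minimum at the reactant end of the path at ωB97M-V/def2-TZVP//B3LYP-D3(BJ)/def2-SVP in the gas phase. The blind forecast of 26.0 kcal/mol for the barrier in free energy (harmonic, 1 atm) above the minimum at the reactant end of the path at ωB97M-V/def2-TZVP//B3LYP-D3(BJ)/def2-SVP in the gas phase came out 8.8 kcal/mol too low.

B: How do the two ends of the path compare?

A: The step comes with a reaction energy of -9.2 kcal/mol in free energy (harmonic, 1 atm) between the minima at the two ends of the path at ωB97M-V/def2-TZVP//B3LYP-D3(BJ)/def2-SVP in the gas phase.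

B: And the saddle point itself?

A: The optimised structure has a single imaginary frequency of 656i cm-1, and the path runs in one stage.

B: What of the breaking bond?

A: The ring starts with a C9-C5 distance of 1.57 Å at the reactant end of the path, and the saddle point has a C9-C5 distance of 2.12 Å at the transition state. The forecast of 2.05 Å for C9-C5 came out 0.07 Å too short, which counts as a hit. For the electrons, the bond orders are of Wiberg's kind, in the IAO basis and the charges are IAO charges, at B3LYP-D3(BJ)/def2-SVP.

B: How far has each bond come at the saddle point?

A: The breaking bond shows a bond order of 0.40 for C9-C5 at the transition state, and C9-C5 stands at 59% of its change in bond order. The other three changing bonds give a bond order of 1.34 for C9-C6, a bond order of 1.30 for C8-C5 and a bond order of 1.41 for C6-C8.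

B: Where on the path does that put the saddle point?

A: The blind forecast that the transition state would be early does not hold: the saddle point is central.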